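How much does the barrier of this step depend on the level of theory?

Let us start from the drawing, before any energy: `Cl[c:7]1o[cH:6][cH:8][cH:9]1.N#Cc1cccc([CH:4]=[O:5])c1>>N#Cc1cccc([C@H:4]2[C@@:7]3(Cl)O[C@H:6]([CH:8]=[CH:9]3)[O:5]2)c1`. The left-hand molecule is a ring of five atoms. C7 carries the chlorine and is bonded to the ring oxygen, and C6 stands on the other side of that oxygen and carries a hydrogen. C9 and C8 complete the ring. In the second molecule, C4 and O5 are the carbon and oxygen of the aldehyde group, and C4 is attached to a benzene ring that bears the cyano group.

Two bonds form: C7-C4 and C6-O5. C7-C9 drops to a single bond, C8-C6 drops to a single bond, C4-O5 drops to a single bond, and C9-C8 rises to a double bond. The step drawn here, read from left to right, is a hetero-Diels-Alder reaction of a diene with a heterodienophile. At the saddle point the reacting atoms form a ring of six atoms, and its shape is exo.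

The saddle point and the minima on both sides were optimised at B3LYP-D3(BJ)/def2-SVP, and every other level here is a single point on those geometries. How high is the barrier, then, and how far does the number differ from level to level? Unless the sentence names something else, read every energy as electronic energy at B3LYP-D3(BJ)/def2-SVP in the gas phase and every barrier as measured from the separated molecules.

Take the levels one functional after another, beginning with these two.

Set against B3LYP-D3(BJ)/def2-SVP, M06-2X/6-311+G(d,p)//B3LYP-D3(BJ)/def2-SVP moves the barrier, counted from the separated molecules, by 0.2 kcal/mol: the two values count as about the same; both barriers are in electronic energy in the gas phase.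

Set against B3LYP-D3(BJ)/def2-SVP, ωB97M-V/def2-TZVP//B3LYP-D3(BJ)/def2-SVP raises the barrier, counted from the separated molecules, by 1.2 kcal/mol; both barriers are in electronic energy in the gas phase.

The remaining three levels share one functional and differ in basis set.

Set against B3LYP-D3(BJ)/def2-SVP, ωB97X-D/6-311+G(d,p)//B3LYP-D3(BJ)/def2-SVP raises the barrier, counted from the separated molecules, by 3.2 kcal/mol; both barriers are in electronic energy in the gas phase.

Set against B3LYP-D3(BJ)/def2-SVP, ωB97X-D/def2-SVP//B3LYP-D3(BJ)/def2-SVP raises the barrier, counted from the separated molecules, by 1.8 kcal/mol; both barriers are in electronic energy in the gas phase.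

Set against B3LYP-D3(BJ)/def2-SVP, ωB97X-D/def2-TZVP//B3LYP-D3(BJ)/def2-SVP raises the barrier, counted from the separated molecules, by 5.4 kcal/mol; both barriers are in electronic energy in the gas phase.

Now for the barriers themselves, in that same order of levels. With the saddle point and the minima on both sides kept as optimised at B3LYP-D3(BJ)/def2-SVP, the barrier in electronic energy above the separated molecules in the gas phase comes to 22.4 kcal/mol at B3LYP-D3(BJ)/def2-SVP, 22.6 kcal/mol at M06-2X/6-311+G(d,p), 23.6 kcal/mol at ωB97M-V/def2-TZVP, 25.6 kcal/mol at ωB97X-D/6-311+G(d,p), 24.2 kcal/mol at ωB97X-D/def2-SVP and 27.8 kcal/mol at ωB97X-D/def2-TZVP.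

What about the energy of the product side against the two starting molecules? The calculation assigns the step a 6.0 kcal/mol reaction energy between the separate, relaxed molecules of the two sides, in electronic energy at B3LYP-D3(BJ)/def2-SVP in the gas phase, and then a 1.0 kcal/mol reaction energy between the separate, relaxed molecules of the two sides, in electronic energy at M06-2X/6-311+G(d,p)//B3LYP-D3(BJ)/def2-SVP in the gas phase. Next stand a 0.7 kcal/mol reaction energy between the separate, relaxed molecules of the two sides, in electronic energy at ωB97M-V/def2-TZVP//B3LYP-D3(BJ)/def2-SVP in the gas phase and a 3.7 kcal/mol reaction energy between the separate, relaxed molecules of the two sides, in electronic energy at ωB97X-D/6-311+G(d,p)//B3LYP-D3(BJ)/def2-SVP in the gas phase. The remaining levels give a 2.1 kcal/mol reaction energy between the separate, relaxed molecules of the two sides, in electronic energy at ωB97X-D/def2-SVP//B3LYP-D3(BJ)/def2-SVP in the gas phase and a 6.0 kcal/mol reaction energy between the separate, relaxed molecules of the two sides, in electronic energy at ωB97X-D/def2-TZVP//B3LYP-D3(BJ)/def2-SVP in the gas phase.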